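`O=[C:6]1[CH2:2][CH2:9][N:5]1c1c(F)c(F)c(F)c(F)c1F`

The lactam nitrogen N5 carries a pentafluorophenyl group, five fluorine atoms on a six-membered carbon ring, and its ring neighbour C6 carries the carbonyl oxygen, so N5 and C6 make up the amide unit of a beta-lactam. The other two ring atoms, C2 and C9, are methylene groups: C2 stands next to C6, C9 stands next to N5, and C2 is bonded to C9. The four-membered ring thus runs from N5 through C6, C2 and C9 and back to N5. The reaction as drawn is `O=[C:6]1[CH2:2][CH2:9][N:5]1c1c(F)c(F)c(F)c(F)c1F>>O=[C:6]=[N:5]c1c(F)c(F)c(F)c(F)c1F.[CH2:2]=[CH2:9]`. Setting the two sides against each other gives the bookkeeping. The left side holds one molecule, the lactam. The right side holds two: an isocyanate with the pentafluorophenyl group on N5, and ethene built from C2 and C9. Two bonds of the ring break, C2-C6 and C9-N5, and these two share no atom. The two ring bonds that remain are C2-C9 and N5-C6, and each rises to a double bond. C6 then carries two double bonds, one to N5 and one to the oxygen. No hydrogen changes its carbon, and neither side bears a formal charge. Read from right to left, the equation is the addition of ethene across the carbon-nitrogen double bond of the isocyanate, which closes the lactam ring. The question is now how high the saddle point between the lactam and the two fragments stands. Energies are electronic, at B3LYP-D3(BJ)/def2-SVP; the barrier is counted from the minimum at the reactant end of the path; each number in a solvent rests on single points at the gas-phase geometries and is set against the gas phase; 0.5 kcal/mol or less counts as about the same. The calculation assigns this fragmentation a barrier of 53.7 kcal/mol in the gas phase. The conductor-like model raises the barrier by 0.3 kcal/mol in acetonitrile and raises it by 0.1 kcal/mol in toluene: both count as about the same as in the gas phase. The carbonyl oxygen stays on C6 on both sides of the equation. SMD raises the barrier by 0.7 kcal/mol in acetonitrile and raises it by 0.8 kcal/mol in toluene. The pentafluorophenyl group stays on N5 on both sides of the equation. The two continuum models part most for toluene: SMD gives a barrier 0.7 kcal/mol higher than the conductor-like model. The charges are IAO charges. The labelled atoms are C2, C9, N5 and C6, the atoms of the lactam ring as drawn; C2-C6 and C9-N5 break, while C2-C9 and N5-C6 each rise to a double bond. Signs aside, the labelled atoms bear 0.25 e more charge at the transition state than at the reactant end of the path. Take 100 steps computed alike whose labelled atoms bear over 0.10 e more charge, signs aside, at the transition state: acetonitrile in the conductor-like model lowers the barrier in 64 of them, leaves it about the same in 20 and raises it in 16; this step is among the 20 with about the same barrier; in SMD acetonitrile raises this step's barrier.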